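Notes to self on this azide and alkyne fork. The azide `[N-:1]=[N+:5]=[N:4]c1ccc(F)cc1` has a para-fluorophenyl ring on N4, then N5 in the middle, then N1 at the open end with nothing on it. The alkyne `C[C:3]#[C:9]OC` has a methoxy group on C9 and a methyl group on C3, and the triple bond joins those two carbons. So each partner offers two different ends, and there are two ways to lay one across the other.

On the methoxy-bearing carbon at terminal nitrogen path, N1-C9 forms and N4-C3 forms, giving `COc1nnn(-c2ccc(F)cc2)c1C`: `Fc1ccc([N:4]=[N+:5]=[N-:1])cc1.CO[C:9]#[C:3]C>>CO[c:9]1[n:1][n:5][n:4](-c2ccc(F)cc2)[c:3]1C`. On the methoxy-bearing carbon at substituted nitrogen path, N4-C9 forms and N1-C3 forms, giving `COc1c(C)nnn1-c1ccc(F)cc1`: `Fc1ccc([N:4]=[N+:5]=[N-:1])cc1.CO[C:9]#[C:3]C>>CO[c:9]1[n:4](-c2ccc(F)cc2)[n:5][n:1][c:3]1C`. In both products two carbons and three nitrogens make a five-membered ring, with the methoxy group, the methyl group and the aryl ring as its substituents. What differs is which carbon stands next to the aryl-bearing nitrogen.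

The forecaster reasoned that oxygen lone-pair density from the methoxy group would enter the triple bond and would leave C9 electron-poor and C3 electron-rich. It reasoned that N1 would be the site that best accepts electron density and that N4 would be the donor-like end. The forecaster judged that the alkyne's filled orbital with the azide's empty one would be the main interaction. It thought that the best match would pair C3 with N1 and C9 with N4. The forecaster argued that the other pairing would force the two electron-poor atoms C9 and N1 to bond, and that this mismatch would raise the barrier. The forecaster expected that the methoxy-bearing carbon at substituted nitrogen path would lie below the other, and it guessed the size of that gap.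

For everything below, barriers are counted from the complex of the two partners; unless something else is named they are given in electronic energy, in the gas phase, at ωB97M-V/def2-TZVP//B3LYP-D3(BJ)/def2-SVP. The blind forecast that the methoxy-bearing carbon at substituted nitrogen path would have the lower barrier holds: the barrier in electronic energy above the complex of the two partners at ωB97M-V/def2-TZVP//B3LYP-D3(BJ)/def2-SVP in the gas phase on the methoxy-bearing carbon at terminal nitrogen path, 28.3 kcal/mol, is higher than that on the methoxy-bearing carbon at substituted nitrogen path, 25.1 kcal/mol. The blind forecast of 4.0 kcal/mol for the gap by which the methoxy-bearing carbon at substituted nitrogen path would lie below the other, both barriers taken in electronic energy above the complex of the two partners at ωB97M-V/def2-TZVP//B3LYP-D3(BJ)/def2-SVP in the gas phase, came out 0.8 kcal/mol too large, which counts as a hit.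

Now the saddle points themselves, with one convention to keep in mind: the charges are IAO charges and the bond orders are of Wiberg's kind, in the IAO basis, at B3LYP-D3(BJ)/def2-SVP. Taking the bonds in the terminal nitrogen case, N4-C3 has made 19% of its change in bond order at the transition state of the methoxy-bearing carbon at terminal nitrogen path, and N1-C9 has made 22% of its change in bond order. Turning to the substituted nitrogen case, N4-C9 has made 20% of its change in bond order at the transition state of the methoxy-bearing carbon at substituted nitrogen path, and N1-C3 has made 20% of its change in bond order. Put directly, at the transition state of the methoxy-bearing carbon at substituted nitrogen path, N1-C3 and N4-C9 are about equally far along. As for where the saddle points sit, the transition state is early in both paths.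

Charges next, atom by atom. On the alkyne side the calculation finds C9 with a charge of 0.11 e at the transition state of the methoxy-bearing carbon at terminal nitrogen path and C3 with a charge of -0.08 e. The same two carbons in the other saddle point carry C9 with a charge of 0.14 e at the transition state of the methoxy-bearing carbon at substituted nitrogen path and C3 with a charge of -0.14 e. At the aryl-bearing end of the azide there is N4 with a charge of -0.19 e at the transition state of the methoxy-bearing carbon at terminal nitrogen path, beside N4 with a charge of -0.17 e at the transition state of the methoxy-bearing carbon at substituted nitrogen path. At the open end, the charge on N1 at the transition state of the methoxy-bearing carbon at terminal nitrogen path, -0.17 e, is more negative than that at the transition state of the methoxy-bearing carbon at substituted nitrogen path, -0.14 e.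

Back to the energies of the two paths. The methoxy-bearing carbon at substituted nitrogen path is favoured over the methoxy-bearing carbon at terminal nitrogen path, of the paths computed, and the barrier in electronic energy above the complex of the two partners at ωB97M-V/def2-TZVP//B3LYP-D3(BJ)/def2-SVP in the gas phase of the methoxy-bearing carbon at terminal nitrogen path lies 3.2 kcal/mol above that of the methoxy-bearing carbon at substituted nitrogen path. Past the saddle points come the two products: the reaction energy in electronic energy between the minima at the two ends of the path at ωB97M-V/def2-TZVP//B3LYP-D3(BJ)/def2-SVP in the gas phase on the methoxy-bearing carbon at substituted nitrogen path, -70.7 kcal/mol, is higher than that on the methoxy-bearing carbon at terminal nitrogen path, -74.4 kcal/mol. Beside the barriers above stands a barrier on the methoxy-bearing carbon at terminal nitrogen path of 23.6 kcal/mol in electronic energy above the complex of the two partners at B3LYP-D3(BJ)/def2-SVP in the gas phase. Next to it stands a barrier on the methoxy-bearing carbon at substituted nitrogen path of 21.2 kcal/mol in electronic energy above the complex of the two partners at B3LYP-D3(BJ)/def2-SVP in the gas phase.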